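Let us put the two structures on the board and begin where the forecaster began. The forecaster thought of a plain intramolecular hydrogen migration, with nothing nearby that could assist it. We start from `O=[CH:8][c:6]1[cH:7][n:3][cH:9][nH:5]1` and we end at `O=[C:8]=[C:6]1[CH:7]=[N:3][CH2:9][NH:5]1`.

What do the drawings alone tell us? H8 sits on the formyl carbon C8. It leaves, so C8-H8 breaks, and it arrives on the ring carbon between the two nitrogens, so C9-H8 forms. C8 is joined to C6, C6 to N5, and N5 to C9. With H8 that makes a ring of five reacting atoms. In the product C8-C6 rises to a double bond, and C9 carries two hydrogens.

Now the reasoning toward the guesses. The forecaster reasoned that the ring would resist giving up its delocalization. It thought that the cumulated product would be a costly thing to make. The forecaster argued that the hydrogen should pass between two carbons with poor overlap along the way. It reasoned that N5 might lend some electron density, but it thought that this could not pay for the formyl carbon-hydrogen bond. The forecaster concluded that a thermal shift of this geometry should cost a stated share of a carbon-hydrogen bond energy, and that gave its barrier. The forecaster expected a climb to the product, and it inferred that the saddle point should therefore look like the ketene. The forecaster pictured the hydrogen as more than midway across there. The departing bond to C8 was expected to be clearly stretched, and the arriving bond to C9 should in the forecaster's view be the tighter of the two.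

So much for what one sees without a computer. We turn to the geometry of the saddle point. The calculation gives C8-H8 at 1.12 Å at the reactant end of the path, which is where H8 starts. At the top of the path it gives C9-H8 at 1.52 Å and C8-H8 at 1.62 Å at the transition state. At the far side the calculation leaves C9-H8 at 1.10 Å at the product end of the path. On the course of the path, the path has a single stage.

How far have the bonds gone at that point? A word on the bookkeeping: the bond orders are of Wiberg's kind, in the IAO basis and the charges are IAO charges, at B3LYP-D3(BJ)/def2-SVP. For the two bonds to hydrogen the calculation gives a C9-H8 bond order of 0.49 at the transition state and a C8-H8 bond order of 0.37. Counted as progress, the two forming and breaking bonds have made 55% of their change in bond order on average. Around the ring we find a C7-N3 bond order of 1.67 and an N3-C9 bond order of 1.19. And the hydrogen itself? The calculation has H8 with a charge of 0.07 e at the reactant end of the path and then H8 with a charge of 0.00 e at the transition state.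

Now we need energies, and we fix the convention: what follows is electronic energy at ωB97M-V/def2-TZVP on geometries from B3LYP-D3(BJ)/def2-SVP in the gas phase wherever nothing else is named, with each barrier counted from the minimum at the reactant end of the path. For the climb the calculation gives a barrier of 88.8 kcal/mol in electronic energy above the minimum at the reactant end of the path at ωB97M-V/def2-TZVP//B3LYP-D3(BJ)/def2-SVP in the gas phase. Between the two ends it gives a reaction energy of 34.8 kcal/mol in electronic energy between the minima at the two ends of the path at ωB97M-V/def2-TZVP//B3LYP-D3(BJ)/def2-SVP in the gas phase. Does the choice of functional move the climb? According to the calculation, the same saddle point gives a barrier in electronic energy above the minimum at the reactant end of the path in the gas phase of 90.6 kcal/mol at B3LYP-D3(BJ)/def2-SVP, 91.4 kcal/mol at M06-2X/def2-TZVP and 88.8 kcal/mol at ωB97M-V/def2-TZVP.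

We can now go down the list, item by item. On the height of the barrier: the blind forecast of 78.0 kcal/mol for the barrier in electronic energy above the minimum at the reactant end of the path at ωB97M-V/def2-TZVP//B3LYP-D3(BJ)/def2-SVP in the gas phase came out 10.8 kcal/mol too low. On the place of the saddle point along the path: the blind forecast that the transition state would be late does not hold: the saddle point is central. On the arriving bond: the blind forecast of 1.38 Å for C9-H8 at the transition state came out 0.14 Å too short, which counts as a hit. On the departing bond: the forecast of 1.45 Å for C8-H8 came out 0.17 Å too short.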